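`C[C:1]#[N+:5][O-:2].O=C/[CH:7]=[CH:8]/c1ccco1`

Notes to self on what "the barrier" means for this cycloaddition. Bond changes to begin with: C1-C8 forms and O2-C7 forms. Those are the two new bonds. The drawn structures also show that C1-N5 drops to a double bond and that C8-C7 drops to a single bond. The full labelled reaction is `C[C:1]#[N+:5][O-:2].O=C/[CH:7]=[CH:8]/c1ccco1>>C[C:1]1=[N:5][O:2][C@H:7](C=O)[C@H:8]1c1ccco1`.

Who brings what: `C[C:1]#[N+:5][O-:2]` carries C1, N5 and O2 in a row, with a methyl group on C1, a formal positive charge on N5 and a formal negative charge on O2. `O=C/[CH:7]=[CH:8]/c1ccco1` carries the alkene carbons C7 and C8. The aldehyde group hangs on C7 and the furan ring on C8. In the product `C[C:1]1=[N:5][O:2][C@H:7](C=O)[C@H:8]1c1ccco1` the oxygen end has joined the carbon next to the aldehyde, and the carbon end has joined the carbon bearing the furan. At the saddle point the reacting atoms C1, N5, O2, C7 and C8 form a ring of five atoms, and the aldehyde carbonyl group is turned s-cis to the reacting double bond beside it.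

Questions I want answered. How high is the saddle point above the two separate molecules? How does that number move when only the level of theory is swapped on fixed geometries? What do the continuum solvents do to it?

Convention, stated once: unless something else is named, an energy here is an electronic energy at ωB97M-V/def2-TZVP on geometries from B3LYP-D3(BJ)/def2-SVP in the gas phase, and a barrier is counted from the separated molecules. With that fixed, the calculation gives a barrier in electronic energy above the separated molecules at ωB97M-V/def2-TZVP//B3LYP-D3(BJ)/def2-SVP in the gas phase that comes to 13.5 kcal/mol.

Same saddle point, other levels, side by side: on the geometries optimised at B3LYP-D3(BJ)/def2-SVP, the saddle point's and those of the minima on both sides, the barrier in electronic energy above the separated molecules in the gas phase comes to 9.6 kcal/mol at B3LYP-D3(BJ)/def2-SVP, 13.4 kcal/mol at B3LYP-D3(BJ)/def2-TZVP, 17.5 kcal/mol at M06-2X/def2-TZVP, 16.4 kcal/mol at ωB97X-D/def2-TZVP and 13.5 kcal/mol at ωB97M-V/def2-TZVP. So one geometry carries five numbers, and any quoted value needs its level attached.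

Now the shifts against the level that produced the geometries. Keeping the functional and changing the basis: set against B3LYP-D3(BJ)/def2-SVP, B3LYP-D3(BJ)/def2-TZVP//B3LYP-D3(BJ)/def2-SVP raises the barrier, counted from the separated molecules, by 3.8 kcal/mol, both in electronic energy in the gas phase. Changing the functional as well: set against B3LYP-D3(BJ)/def2-SVP, M06-2X/def2-TZVP//B3LYP-D3(BJ)/def2-SVP raises the barrier, counted from the separated molecules, by 8.0 kcal/mol, both in electronic energy in the gas phase. For the range-separated one with its own entry, set against B3LYP-D3(BJ)/def2-SVP, ωB97X-D/def2-TZVP//B3LYP-D3(BJ)/def2-SVP raises the barrier, counted from the separated molecules, by 6.9 kcal/mol, both in electronic energy in the gas phase.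

Solvent comes at the end, two solvents with two models each. For toluene, going from the gas phase to a conductor-like polarizable continuum model of toluene at B3LYP-D3(BJ)/def2-SVP, in electronic energy, raises the barrier, counted from the separated molecules, by 1.8 kcal/mol. The other toluene model: going from the gas phase to the SMD (solvation model based on density) continuum model of toluene at B3LYP-D3(BJ)/def2-SVP, in electronic energy, raises the barrier, counted from the separated molecules, by 2.8 kcal/mol. For acetonitrile, going from the gas phase to a conductor-like polarizable continuum model of acetonitrile at B3LYP-D3(BJ)/def2-SVP, in electronic energy, raises the barrier, counted from the separated molecules, by 3.6 kcal/mol. And with the second acetonitrile model, going from the gas phase to the SMD (solvation model based on density) continuum model of acetonitrile at B3LYP-D3(BJ)/def2-SVP, in electronic energy, raises the barrier, counted from the separated molecules, by 3.6 kcal/mol.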